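Structures alone for now: `C/[CH:6]=[N:1]\[N:7]=[CH:9]/N>>C[CH:6]1[N:1]=[N:7][CH:9]1N`.

The forecaster thought this was a thermal four-electron ring closure. I check the drawing before I go on. C6 carries the methyl group. C9 carries the amino group. In the open chain C6 is double-bonded to N1, N1 is singly bonded to N7, and N7 is double-bonded to C9. In the product C6, N1, N7 and C9 make a four-membered ring. The new bond is C9-C6. C9-N7 drops to a single bond. C6-N1 drops to a single bond. N7-N1 rises to a double bond. That is the whole change as drawn. I commit to it.

Now the forecaster's costs, one at a time. The forecaster reasoned that the open conjugated chain would be comfortable. It judged that a four-membered ring carrying a nitrogen-nitrogen double bond would be much less so. The forecaster concluded that the closure should run uphill. In the forecaster's view the ends of the chain would have to twist out of conjugation as they approach. It thought that this twisting would stay costly with nitrogens inside the chain. The forecaster argued that trading two carbon-nitrogen pi bonds for one nitrogen-nitrogen pi bond would add to the price. The forecaster thought the amino group on C9 and the methyl group on C6 would act as donors and ease the closure a little. The forecaster reasoned from these costs to a single barrier height.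

The shape of the saddle point came next in that reasoning. The forecaster inferred that an uphill step should place the transition state close to the product. It expected the forming C9-C6 bond to be fairly short there. It expected a late transition state with the ring nearly assembled.

Now the calculation. I take geometry before energy. The path runs in one stage. The saddle point has a single imaginary frequency of 755i cm-1.

I go to the new bond. The optimised structure has C9-C6 measuring 2.14 Å at the transition state. The forecast of 2.05 Å for C9-C6 came out 0.09 Å too short, which counts as a hit. The finished ring has C9-C6 measuring 1.55 Å at the product end of the path.

Distances alone leave three bonds unread, and I need a measure that covers all four. By bond order is meant the Wiberg bond order in the IAO basis, by charge the IAO charge, at B3LYP-D3(BJ)/def2-SVP. The computed saddle point has a bond order of 0.51 for C9-C6 at the transition state and a bond order of 1.22 for C9-N7. Beside them stand a bond order of 1.67 for N7-N1 and a bond order of 1.28 for C6-N1. C9-C6 has made 49% of its change in bond order. As to position along the path, the blind forecast that the transition state would be late does not hold: the saddle point is central.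

Charges next, on the two carbons that join. I write down a charge of 0.14 e on C9 at the reactant end of the path, then a charge of 0.05 e on C9 at the transition state. For the other carbon I write down a charge of 0.03 e on C6 at the reactant end of the path, then a charge of -0.08 e on C6 at the transition state.

Energy is all that remains, and I fix the convention now. Unless something else is named, an energy here is an electronic energy at ωB97M-V/def2-TZVP on geometries from B3LYP-D3(BJ)/def2-SVP in the gas phase, and a barrier is counted from the minimum at the reactant end of the path. Taken from end to end, the step comes with a reaction energy in electronic energy between the minima at the two ends of the path at ωB97M-V/def2-TZVP//B3LYP-D3(BJ)/def2-SVP in the gas phase that comes to 20.3 kcal/mol. Now the climb itself. The calculation arrives at a barrier in electronic energy above the minimum at the reactant end of the path at ωB97M-V/def2-TZVP//B3LYP-D3(BJ)/def2-SVP in the gas phase that comes to 70.4 kcal/mol. The blind forecast of 48.0 kcal/mol for the barrier in electronic energy above the minimum at the reactant end of the path at ωB97M-V/def2-TZVP//B3LYP-D3(BJ)/def2-SVP in the gas phase came out 22.4 kcal/mol too low.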